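Start at the reactant end of the path, where nothing has been joined yet, and check each atom rather than trust the sketch. One partner is `[CH2:6]=[N+:4]=[N-:7]`, the other is `CC(C)C[C:8]1=[CH:2]CCC1`, and the drawing ends at `CC(C)C[C@:8]12CCC[C@H:2]1[CH2:6][N:4]=[N:7]2`.

The step drawn here, read from left to right, is a 1,3-dipolar cycloaddition of a diazo compound to an alkene.

Read the labels with suspicion. C6 is the methylene carbon of the diazo compound. N4 is its central nitrogen and carries the formal positive charge, while N7 is the terminal nitrogen and carries the formal negative charge. In the other partner, C2 and C8 are the two carbons of the double bond in a five-membered carbon ring. C2 bears one hydrogen; C8 bears the isobutyl side chain and no hydrogen.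

The product as drawn settles who meets whom: the new bond C6-C2 forms, and so does N7-C8. C6-N4 drops to a single bond, C2-C8 drops to a single bond, and both formal charges are gone. The product has a new ring of five atoms, fused to the old carbon ring along C2-C8, and C2 and C8 are now its two stereocentres. The remaining atoms of the ring and the side chain carry no labels.

That much is bookkeeping from the drawing. It gives a sceptic neither a height nor a distance, and both are needed, on a stated basis.

The setting, unless another is named: electronic energy, B3LYP-D3(BJ)/def2-SVP, the gas phase, with a barrier measured from the complex of the two partners. By bond order is meant the Wiberg bond order in the IAO basis, by charge the IAO charge.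

Where on the stretch does the saddle point sit? The transition state lies at 34% of the stretch of the path in which the bonds change.

How high does that saddle point stand? The calculation finds a barrier of 18.9 kcal/mol at B3LYP-D3(BJ)/def2-SVP in the gas phase, in electronic energy, above the complex of the two partners. Beside it stands a barrier of 21.5 kcal/mol at ωB97M-V/def2-TZVP//B3LYP-D3(BJ)/def2-SVP in the gas phase, in electronic energy, above the complex of the two partners.

How far have the two forming bonds come by then? Early or late is judged here by the bond orders: on average the two forming bonds have come 31% of their way at the transition state (early under 40%, late over 60%), which makes it early; the place on the way, in per cent of the stretch, is a second measure. Along the path the bonds change in one stage.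

Take nobody's word for the rest of the way: beyond the saddle point, how long are C6-C2 and N7-C8, and what bond orders do they carry? Once 49% of the stretch of the path in which the bonds change lies behind, the electronic energy at B3LYP-D3(BJ)/def2-SVP in the gas phase has come to 15.6 kcal/mol above the complex of the two partners; C6-C2 measures 2.07 Å (bond order 0.58), N7-C8 measures 2.20 Å (0.44).

And at the far side of the stretch, what do C6-C2 and N7-C8 show? Once 99% of that stretch lies behind, the energy has come to -22.6 kcal/mol; C6-C2 measures 1.56 Å (bond order 0.97), N7-C8 measures 1.67 Å (0.86). From the point at 99% of that stretch the energy has 5.8 kcal/mol yet to fall to the minimum at the product end of the path. The calculation gives a -28.4 kcal/mol reaction energy at B3LYP-D3(BJ)/def2-SVP in the gas phase, in electronic energy, between the minima at the two ends of the path. This step's reaction energy is better taken from ωB97M-V/def2-TZVP, which on the same geometries gives -35.5 kcal/mol.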